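`CCO[C:6](=[CH2:7])[CH2:3][O:5][S@:1](=O)c1ccccc1>>CCO[C:6]([CH2:7][S:1](=O)(c1ccccc1)=[O:5])=[CH2:3]`

`CC(=O)O[C:6](=[CH2:7])[CH2:3][O:5][S@@:1](=O)c1ccccc1>>CC(=O)O[C:6]([CH2:7][S:1](=O)(c1ccccc1)=[O:5])=[CH2:3]`

As drawn, from left to right, either reaction is a [2,3] rearrangement of an allyl sulfinate to an allyl sulfone.

The change between the two structures sits on C6: the ethoxy member carries an ethoxy group there and the acetoxy member an acetoxy group, each joined to C6 through an oxygen. Each reactant is an allyl sulfinate ester. S1 carries a phenyl ring, a doubly bonded oxygen and O5, a singly bonded oxygen. O5 leads on to the methylene carbon C3, C3 is bonded to C6, and C6 holds the terminal methylene carbon C7 by a double bond.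

In both members C7-S1 forms and C3-O5 breaks, in the same step. S1, O5, C3, C6 and C7 are the reacting atoms, and at the transition state they form a ring of five atoms. The allyl double bond changes place: C7-C6 drops to a single bond and C6-C3 rises to a double bond. O5-S1 gains double-bond character, so O5 ends as the second doubly bonded oxygen on sulfur.

C6 is the middle carbon of the allyl unit. It stands next to C7 and C3, the carbons that gain and lose a bond, and neither C7-S1 nor C3-O5 ends on it. The products are allyl sulfones: S1 now sits on C7, the ethoxy or acetoxy group is still on C6, and C3 is the terminal methylene carbon of the double bond.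

Electronic energy and the gas phase apply to every barrier here; which barrier is the lower is said only for gaps over 1.0 kcal/mol; no structure is optimised anew for either level: the geometries are those of B3LYP-D3(BJ)/def2-SVP; both members' barriers are counted from the reactant at its lowest located minimum. At M06-2X/def2-TZVP the calculation gives 45.1 kcal/mol for the ethoxy member and 43.4 kcal/mol for the acetoxy member: the two lie 1.7 kcal/mol apart, and the acetoxy member has the lower barrier. At ωB97M-V/def2-TZVP, the ethoxy member has a barrier of 43.5 kcal/mol and the acetoxy member one of 41.7 kcal/mol; the acetoxy member's is the lower by 1.8 kcal/mol. The barriers move by -1.6 kcal/mol for the ethoxy member and by -1.7 kcal/mol for the acetoxy member between M06-2X/def2-TZVP and ωB97M-V/def2-TZVP; the gap, the acetoxy member's barrier less the ethoxy member's, goes from -1.7 kcal/mol to -1.8 kcal/mol: a move of 0.1 kcal/mol. For the 69 pairs counted in this class, which 54 reactions make up, 1.3 kcal/mol is the median size of a barrier's move and 0.2 kcal/mol that of a gap's; eight of ten gaps move by 0.5 kcal/mol or less; 46 of the pairs have a gap that is called at M06-2X/def2-TZVP: at ωB97M-V/def2-TZVP the order is kept in 40 of these, turned round in none and too close to call in 6; the class's count takes in this pair too. With a further pair of the class in view, the gap at M06-2X/def2-TZVP stands for the gap at ωB97M-V/def2-TZVP, give or take 0.5 kcal/mol in eight cases of ten; against a gap's 0.2 kcal/mol, a barrier's own median move is 1.3 kcal/mol: twice as much or more; what is counted is what the change of level does to a pair's gap, not the error of either level. With 0.1 kcal/mol, the move of this pair's gap lies within the allowance of 0.5 kcal/mol; the pair's order holds: the acetoxy member has the lower barrier at M06-2X/def2-TZVP and at ωB97M-V/def2-TZVP.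

How often such an estimate holds was counted on some computed cases of the class; for further cases it may hold less often.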